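`C[SiH2:1][CH2:5]/[CH:3]=[CH:4]/c1ccc(F)cc1>>C[SiH2:1][C@H:4](c1ccc(F)cc1)[CH:3]=[CH2:5]`

`C[SiH2:1][CH2:5]/[CH:3]=[CH:4]/C1CCC1>>C[SiH2:1][C@@H:4](C1CCC1)[CH:3]=[CH2:5]`

One class holds both reactions shown: taken from left to right as drawn, either one is a 1,3-silyl shift of an allylsilane.

Both reactions share one reacting unit: a silicon atom, Si1, which carries a methyl group and two hydrogens, and a chain of three carbons, C5, C3 and C4. On the left-hand side of the 4-fluorophenyl member and of the cyclobutyl member stands an allylsilane, with the silyl group on the methylene carbon C5 and an alkene at the other end of the chain. On the right-hand side stands its isomer, with the silyl group on C4, which is drawn as a stereocentre bearing one hydrogen, and a terminal vinyl group. Between the two sides, Si1-C4 forms and Si1-C5 breaks; C5-C3 rises to a double bond, and C3-C4 drops to a single bond. The one group that is changed is the substituent on C4: a 4-fluorophenyl group in the 4-fluorophenyl member, a cyclobutyl group in the cyclobutyl member. On each side this group is bonded directly to C4 through one ring carbon, so it sits on an atom whose bonds change. On the right-hand side, C4 holds this group and Si1. The fluorine stands para to the ring carbon bonded to C4. The cyclobutyl group is a saturated ring of four carbons.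

In the solvent model no structure is relaxed again: reactants and products stand as optimised in the gas phase; neither the kind of energy nor the level changes: each number is an electronic reaction energy at B3LYP-D3(BJ)/def2-SVP; one definition serves both members: right-hand side less left-hand side, taken between the reactant and the product, each at its lowest located minimum; two reaction energies within 1.0 kcal/mol of each other are too close to call; otherwise the more negative one is named as the lower. In the gas phase, 6.2 kcal/mol is computed as the reaction energy of the 4-fluorophenyl member, 3.1 kcal/mol as that of the cyclobutyl member, so that the cyclobutyl member lies 3.1 kcal/mol lower. The 4-fluorophenyl member's reaction energy in a conductor-like polarizable continuum model of toluene amounts to 6.1 kcal/mol, the cyclobutyl member's to 3.0 kcal/mol, so that the cyclobutyl member lies 3.1 kcal/mol lower. Subtracting the 4-fluorophenyl member's reaction energy from the cyclobutyl member's gives the energy of a formal exchange: the cyclobutyl member's reaction forwards, the 4-fluorophenyl member's backwards. On going from the gas phase to the conductor-like model of toluene the reaction energy of the 4-fluorophenyl member shifts by -0.1 kcal/mol, the one of the cyclobutyl member by -0.1 kcal/mol; the difference is -3.1 kcal/mol both times: unchanged to the tenth. From 183 reactions of this class 241 pairs were formed and counted: one reaction energy shifts by 0.1 kcal/mol and a pair's difference by 0.1 kcal/mol (median sizes); in eight pairs out of ten the difference changes by 0.3 kcal/mol at most; for the 133 pairs that can be ranked in the gas phase, the ranking in the conductor-like model of toluene is the same in 127, reversed in none and too close to call in 6; that count includes this pair. On a further pair from this class, take the difference as it stands in the gas phase and use that value in the conductor-like model of toluene: eight pairs out of ten stay within 0.3 kcal/mol; of the 133 ranked pairs the ranking survives in 127; here the difference is no steadier than a single reaction energy, whose median shift is 0.1 kcal/mol against 0.1 kcal/mol; whether the continuum model is right in itself, these counts do not say. The rule holds exactly here: the difference is the same to the tenth at both settings; and the cyclobutyl member keeps the lower reaction energy from the gas phase to the conductor-like model of toluene.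

How often such an estimate holds was counted on some computed cases of the class; for further cases it may hold less often.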